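One bond has to form and one has to break in `COC(=O)C[S@:8](=O)[O:4][CH2:7][C:5](Cl)=[CH2:1]>>COC(=O)C[S:8](=O)([CH2:1][C:5](Cl)=[CH2:7])=[O:4]`: C1-S8 forms and C7-O4 breaks. The step drawn here, read from left to right, is a [2,3] rearrangement of an allyl sulfinate to an allyl sulfone.

What sits on these atoms? S8 carries O4, a second oxygen and a methylene group bearing the methyl ester group. C7 is a methylene joined to O4 and to C5, C5 bears the chlorine, and C1 is the methylene end of the double bond to C5. So the allyl unit changes its point of attachment from C7 to C1, and sulfur takes the place of oxygen as the attached atom. C1-C5 drops to a single bond, and C5-C7 and O4-S8 each rise to a double bond.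

How stretched are the two bonds at the saddle point? At the transition state S8, O4, C7, C5 and C1 form a ring of five atoms. The optimised structure has C1-S8 at 2.56 Å and C7-O4 at 2.06 Å at the transition state. The path starts with C7-O4 measuring 1.43 Å at the reactant end of the path and closes with C1-S8 measuring 1.84 Å at the product end of the path.

How far has each bond come, and in what sequence? Charges are IAO charges and bond orders are Wiberg bond orders in the IAO basis, at B3LYP-D3(BJ)/def2-SVP. C7-O4 has made 62% of its change in bond order at the transition state, while C1-S8 has made 28% of its change in bond order. Along the path C1-S8 lags behind C7-O4. Along the path the bonds change in one stage.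

Where between reactant and product does this point lie? The transition state is central, and the step has a synchronicity of 0.63 at the transition state.

As C7-O4 breaks, what becomes of the charge at the other end of the ring? The calculation has a charge of -0.57 e on O4 at the reactant end of the path and a charge of -0.75 e on O4 at the transition state. For sulfur it has a charge of 1.25 e on S8 at the reactant end of the path and a charge of 1.44 e on S8 at the transition state.

How high is the climb, and where does the step end? Energies are given in electronic energy at B3LYP-D3(BJ)/def2-TZVP//B3LYP-D3(BJ)/def2-SVP in the gas phase and a barrier is counted from the minimum at the reactant end of the path, unless something else is named. The computed step has a barrier of 27.9 kcal/mol in electronic energy above the minimum at the reactant end of the path at B3LYP-D3(BJ)/def2-TZVP//B3LYP-D3(BJ)/def2-SVP in the gas phase. It closes with a reaction energy that comes to -10.3 kcal/mol in electronic energy between the minima at the two ends of the path at B3LYP-D3(BJ)/def2-TZVP//B3LYP-D3(BJ)/def2-SVP in the gas phase.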